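Student: In `COC(=O)[CH:2]=[N+:7]=[N-:1].c1coc(C[C:3]#[CH:6])n1>>COC(=O)[C@H:2]1[N:7]=[N:1][C:3](Cc2ncco2)=[CH:6]1`, which bonds have to be made and broken, and what does each molecule look like on the two sides?

Tutor: C2-C6 and N1-C3 are the two bonds that have to be made, and the drawing shows no bond broken outright. The step drawn here, read from left to right, is a 1,3-dipolar cycloaddition of a diazo compound to an alkyne. Take the left side one molecule at a time. The diazo compound is methyl diazoacetate, `COC(=O)[CH:2]=[N+:7]=[N-:1]`, with a chain of three atoms, C2, N7 and N1. N7 carries a formal positive charge and the end atom N1 a formal negative charge. C2 bears one hydrogen and the methyl ester group, joined through its carbonyl carbon. The alkyne is `[CH:6]#[C:3]Cc1ncco1`, with its triple bond at the end of the chain. C6 is the end carbon and bears one hydrogen. C3 bears a methylene group, and that methylene links it to an oxazole ring, at the ring carbon between the ring oxygen and the ring nitrogen. The right side is one molecule, `COC(=O)[C@@H:2]1[CH:6]=[C:3](Cc2ncco2)[N:1]=[N:7]1`, with a new ring of five atoms: C2, N7, N1, C3 and C6. The new C2-C6 bond joins the ester-bearing carbon to the end carbon of the alkyne. The new N1-C3 bond joins the end nitrogen to the alkyne carbon that bears the methylene group. C2-N7 drops to a single bond. C6-C3 is drawn as a double bond in the product, and N7-N1 is a double bond there as well, with no formal charges left on either nitrogen. C2 now has four single bonds, to the ester carbon, its hydrogen, N7 and C6, and it is drawn as a stereocentre of one configuration.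

All energies are electronic energies in the gas phase; each reaction energy is taken between the separate, relaxed molecules of the two sides; both levels are run on one set of geometries, from B3LYP-D3(BJ)/def2-SVP. At M06-2X/def2-TZVP this step's reaction energy is -44.8 kcal/mol; at ωB97M-V/def2-TZVP it is -50.2 kcal/mol; the shift is -5.4 kcal/mol. Within the class, over 479 counted steps, shifts run from -6.2 kcal/mol to -4.4 kcal/mol in eight cases of ten, with a median of -5.3 kcal/mol; this step, one of those counted, lies inside that span. For a further step of this class, the class's rule gives that step's reaction energy at ωB97M-V/def2-TZVP as the one at M06-2X/def2-TZVP less 5.3 kcal/mol, allowing 0.9 kcal/mol (how far that span reaches from its median); the margin tells how well the one level can stand in for the other in this class, not how accurate either is. Worked on this step, -44.8 kcal/mol less 5.3 kcal/mol makes -50.1 kcal/mol; the calculation at ωB97M-V/def2-TZVP has -50.2 kcal/mol; the two values lie 0.1 kcal/mol apart, inside the margin.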